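The bonds to make and break can be read straight off `COC(=O)N[c:9]1nc[cH:4][n:6][n:7]1.c1cncc([C:8]#[CH:1])c1>>COC(=O)N[c:9]1nc[cH:4][cH:1][c:8]1-c1cccnc1.[N:6]#[N:7]`: C9-C8 and C4-C1 form, and C9-N7 and N6-C4 break. The ring of `COC(=O)N[c:9]1nc[cH:4][n:6][n:7]1` has six atoms, three of them nitrogen. C9 and C4 stand opposite each other in that ring, with N7 on C9, N6 on C4, and N6 and N7 bonded to each other. C9 also carries an amino group capped with a methyl ester group. The alkyne `[CH:1]#[C:8]c1cccnc1` has a pyridine ring on C8 and a hydrogen on C1. C8 and C1 end up in the new pyridine ring of `COC(=O)Nc1ncccc1-c1cccnc1`, and N6 and N7 leave as `N#N`.

The step drawn here, read from left to right, is a Diels-Alder reaction of a triazine or pyridazine with an alkyne in which dinitrogen leaves in the same kinetic step. From the saddle point the path followed at this level leads down to the aromatic ring and dinitrogen and passes the bicyclic adduct's geometry without stopping at a minimum.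

How high is the climb to the saddle point, and where does the count start? How much does the figure move when the method changes, or when a solvent is put around the molecules?

For the figures that come now, the level is ωB97M-V/def2-TZVP//B3LYP-D3(BJ)/def2-SVP in the gas phase and the energies are given in electronic energy, unless something else is named; a barrier is counted from the separated molecules. The climb comes out as a barrier of 23.0 kcal/mol at ωB97M-V/def2-TZVP//B3LYP-D3(BJ)/def2-SVP in the gas phase, in electronic energy, above the separated molecules.

What if the two molecules already sit side by side when the count starts? The same saddle point then stands at a barrier of 31.2 kcal/mol at ωB97M-V/def2-TZVP//B3LYP-D3(BJ)/def2-SVP in the gas phase, in electronic energy, above the complex of the two partners. Counted from the complex of the two partners the barrier in electronic energy at B3LYP-D3(BJ)/def2-SVP in the gas phase is 11.4 kcal/mol higher than counted from the separated molecules. One caution: in a basis of this size each partner borrows the other's basis functions once the two are close, which lowers the complex and the transition state by a few kcal/mol against the separated molecules (basis-set superposition).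

Now keep the structures as they are and change only the method. One set of structures, the saddle point and the minima on both sides as optimised at B3LYP-D3(BJ)/def2-SVP, gives a barrier in electronic energy above the separated molecules in the gas phase of 14.0 kcal/mol at B3LYP-D3(BJ)/def2-SVP, 18.5 kcal/mol at M06-2X/6-31G(d), 23.0 kcal/mol at M06-2X/def2-TZVP, 11.8 kcal/mol at PBE0-D3(BJ)/def2-SVP and 23.0 kcal/mol at ωB97M-V/def2-TZVP. Taking the method of the geometries as the reference, from B3LYP-D3(BJ)/def2-SVP to M06-2X/6-31G(d)//B3LYP-D3(BJ)/def2-SVP the barrier, counted from the separated molecules, rises by 4.5 kcal/mol; both barriers are in electronic energy in the gas phase. Likewise, from B3LYP-D3(BJ)/def2-SVP to M06-2X/def2-TZVP//B3LYP-D3(BJ)/def2-SVP the barrier, counted from the separated molecules, rises by 9.0 kcal/mol; both barriers are in electronic energy in the gas phase. For the third comparison, from B3LYP-D3(BJ)/def2-SVP to PBE0-D3(BJ)/def2-SVP//B3LYP-D3(BJ)/def2-SVP the barrier, counted from the separated molecules, falls by 2.2 kcal/mol; both barriers are in electronic energy in the gas phase.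

Last, a solvent goes around the molecules, with two solvents tried, each in two models. At B3LYP-D3(BJ)/def2-SVP, in electronic energy, a conductor-like polarizable continuum model of toluene in place of the gas phase raises the barrier, counted from the separated molecules, by 1.4 kcal/mol; at B3LYP-D3(BJ)/def2-SVP, in electronic energy, the SMD (solvation model based on density) continuum model of toluene in place of the gas phase raises the barrier, counted from the separated molecules, by 4.0 kcal/mol. For the second solvent, at B3LYP-D3(BJ)/def2-SVP, in electronic energy, a conductor-like polarizable continuum model of acetonitrile in place of the gas phase raises the barrier, counted from the separated molecules, by 2.4 kcal/mol; at B3LYP-D3(BJ)/def2-SVP, in electronic energy, the SMD (solvation model based on density) continuum model of acetonitrile in place of the gas phase raises the barrier, counted from the separated molecules, by 3.8 kcal/mol.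

Where does the step lead? The calculation gives a -93.4 kcal/mol reaction energy at ωB97M-V/def2-TZVP//B3LYP-D3(BJ)/def2-SVP in the gas phase, in electronic energy, between the minima at the two ends of the path. The path shows a -88.4 kcal/mol reaction energy at B3LYP-D3(BJ)/def2-SVP in the gas phase, in electronic energy, between the minima at the two ends of the path.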